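Which bonds change in `C[B:8](C)[CH2:3]/[CH:7]=[CH:4]/c1ccccc1F>>C[B:8](C)[C@@H:4](c1ccccc1F)[CH:7]=[CH2:3]`, and what does each reacting atom carry at the end?

The bond to make is B8-C4, and the bond to break is B8-C3. As drawn, from left to right, this step is a 1,3-borotropic shift of an allylboron compound. Look at the reactant, `C[B:8](C)[CH2:3]/[CH:7]=[CH:4]/c1ccccc1F`, which is a neutral trivalent borane. The boron atom B8 carries two methyl groups, and its third bond goes to C3, a methylene carbon. C3 is joined by a single bond to C7, and C7 is joined by a double bond to C4. Each of C7 and C4 bears one hydrogen, and the double bond is drawn trans, with C3 on one side and the aryl ring on the other. The aryl group on C4 is a benzene ring with a fluorine on the ring carbon next to the point of attachment, an ortho-fluorophenyl group. That ring and the two methyl groups on B8 are drawn unchanged on both sides of the arrow. Three carbons take part, C3, C7 and C4, and the boron sits at one end of that chain in the reactant and at the other end in the product. Along the chain, C3-C7 rises to a double bond and C7-C4 drops to a single bond. In the product, `[CH2:3]=[CH:7][C@@H:4]([B:8](C)C)c1ccccc1F`, the new bond B8-C4 makes C4 a stereocentre, drawn with one defined configuration, and C4 now bears B8, a hydrogen, the aryl ring and C7. C3 is now the terminal methylene carbon of a vinyl group. B8 has three carbon neighbours again: its two methyl groups and C4.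

Gas phase, electronic energies, barriers from the reactant at its lowest located minimum; the geometries come from B3LYP-D3(BJ)/def2-SVP. At B3LYP/def2-SVP this step's barrier is 18.5 kcal/mol, at B3LYP-D3(BJ)/def2-SVP 16.1 kcal/mol: a move by -2.4 kcal/mol. In its class, 131 steps computed alike, the same change comes to -2.2 kcal/mol in the median and to between -3.0 kcal/mol and -1.4 kcal/mol in eight of ten: this step lies inside that span. In eight of ten or more of these steps the class's median, added to the barrier at B3LYP/def2-SVP, gave the barrier at B3LYP-D3(BJ)/def2-SVP to within 0.8 kcal/mol: on a next step of the class computed alike allow for that much. For this step too the sum came within the allowance: 16.3 kcal/mol, 0.2 kcal/mol from its barrier at B3LYP-D3(BJ)/def2-SVP; taken as it is, the barrier at B3LYP/def2-SVP misses that at B3LYP-D3(BJ)/def2-SVP by 2.4 kcal/mol; this step is one of the 131 steps counted.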